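Two bonds have to be made in `[CH2:8]=[S+:3][O-:6].c1cncc([C:2]#[CH:4])c1>>c1cncc([C:2]2=[CH:4][O:6][S:3][CH2:8]2)c1`: C8-C2 and O6-C4. As drawn, from left to right, this step is a 1,3-dipolar cycloaddition of a sulfine (a thiocarbonyl oxide) to an alkyne.

The sulfine `[CH2:8]=[S+:3][O-:6]` is a chain of three heavy atoms: C8, a methylene end with two hydrogens, is doubly bonded to S3, and S3 is singly bonded to O6. S3 carries the formal positive charge and O6 the formal negative charge. The alkyne `[CH:4]#[C:2]c1cccnc1` is a pyridine ring with an ethynyl group on one ring carbon; a single ring carbon lies between that carbon and the ring nitrogen. C2 is the inner alkyne carbon, bonded to the pyridine ring, and C4 is the terminal alkyne carbon, which bears one hydrogen. The two ends of the sulfine meet the two alkyne carbons: C8 is joined to C2, the carbon with the pyridine ring, and O6 to C4, the carbon with the hydrogen. C8-S3 drops to a single bond, and C2-C4 drops from a triple to a double bond. S3-O6 is drawn as a single bond on both sides of the arrow. The pyridine ring takes part in none of these bond changes.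

The product `[CH:4]1=[C:2](c2cccnc2)[CH2:8][S:3][O:6]1` holds a new ring of five atoms, with three contributed by the sulfine and two by the alkyne, and it carries no formal charges. C2 bears the pyridine ring and C8 and is doubly bonded to C4; C4 keeps its hydrogen and now bears O6; C8 is a methylene group between C2 and S3.

Both barriers count from the separated molecules, at B3LYP-D3(BJ)/def2-SVP in the gas phase, with geometries and harmonic frequencies of that level; in this class two molecules meet at the saddle point. Zero-point energy is what a molecule's vibrations keep at absolute zero; a barrier takes in its change from starting point to saddle point. In electronic energy 13.5 kcal/mol, with zero-point energy 14.6 kcal/mol: this reaction's correction comes to +1.1 kcal/mol. In the 615 reactions counted for this class the median correction is +1.0 kcal/mol, four in five from +0.7 kcal/mol to +1.3 kcal/mol. What to try on a further reaction of the class: add 1.0 kcal/mol, allow a margin of 0.3 kcal/mol; at least four cases in five stayed inside that. Here: 14.5 kcal/mol by the sum, 14.6 kcal/mol by the calculation: 0.1 kcal/mol apart, inside the margin.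

How often such an estimate holds was counted on some computed cases of the class; for further cases it may hold less often.

A basis as small as def2-SVP describes oxidised sulfur poorly. This step's electronic barrier is better taken from ωB97M-V/def2-TZVP, which on the same geometries gives 23.9 kcal/mol.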